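Let us put on the board what the forecaster could see, and what not. It could see the five-membered ring `C[c:3]1[n:8][nH:6][c:1](=O)[o:4]1`, the two fragments `C[C-:3]=[N+:8]=[NH:6]` and `O=[C:1]=[O:4]`, and the list of bonds that change. It saw no energy, no distance and no bond order from the calculation.

We read the drawing ourselves. The ring runs C1, O4, C3, N8, N6 and back to C1. C3 carries the methyl group, N6 carries a hydrogen, and C1 carries the oxygen outside the ring. N6-C1 breaks, and C3-O4 breaks. C1 and O4 leave with the outer oxygen as one fragment, while C3, N8 and N6 stay joined as the other. No atom migrates.

Now the reasoning toward the guesses. The forecaster reasoned that the ring would split in a single event with the two cleavages unequally advanced. It thought that C3-O4 would be the weaker of the two ring bonds. It reasoned that its cleavage would leave a carbanion-like C3 steadied by the neighbouring nitrogen N8. The forecaster judged that N6-C1 would be stronger, being an amide-like bond to a carbonyl carbon, so it expected this bond to be stretched less at the saddle point. For the barrier, the forecaster argued that the ring would have to give up its delocalization before the stability of the three-atom fragment could pay anything back. It also expected the other fragment to be costly in energy. The forecaster held that the fragments would still be tied through N6-C1 with both bonds only partly cleaved, so it judged that the transition state would be central.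

We turn to the geometry. The ring starts with an N6-C1 distance of 1.37 Å at the reactant end of the path and a C3-O4 distance of 1.36 Å. At the saddle point the calculation gives lengths of 1.66 Å for N6-C1 and 2.45 Å for C3-O4 at the transition state. The reacting atoms form a ring of five atoms there, and the calculation gives a single imaginary frequency of 286i cm-1. Within that mode, C3-O4 makes up 61% of the stretching of the two breaking bonds in the imaginary mode.

How far has each bond gone? A word on the measure: the bond orders are of Wiberg's kind, in the IAO basis and the charges are IAO charges, at B3LYP-D3(BJ)/def2-SVP. On that measure the bond order of C3-O4 at the transition state, 0.12, is smaller than that of N6-C1, 0.62. In terms of progress, C3-O4 has made 89% of its change in bond order at the transition state, and N6-C1 has made 47% of its change in bond order. As for the sequence, along the path N6-C1 lags behind C3-O4, and along the path the bonds change in one stage. The bonds that stay show a bond order of 1.58 for C1-O4 at the transition state and a bond order of 2.28 for C3-N8. On the departing oxygen the calculation puts -0.31 e on O4 at the reactant end of the path and -0.53 e on O4 at the transition state.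

Now we need energies, and the convention comes with them: the level is ωB97M-V/def2-TZVP//B3LYP-D3(BJ)/def2-SVP in the gas phase and the energies are given in electronic energy, unless something else is named; a barrier is counted from the minimum at the reactant end of the path. For the climb, on this one geometry the barrier in electronic energy above the minimum at the reactant end of the path in the gas phase comes to 54.2 kcal/mol at B3LYP-D3(BJ)/def2-SVP, 57.2 kcal/mol at M06-2X/def2-TZVP and 58.3 kcal/mol at ωB97M-V/def2-TZVP. For the whole step the calculation gives a reaction energy of 46.0 kcal/mol in electronic energy between the minima at the two ends of the path at ωB97M-V/def2-TZVP//B3LYP-D3(BJ)/def2-SVP in the gas phase.

That leaves the guesses, one at a time. On the amide-like bond, the blind forecast of 1.75 Å for N6-C1 at the transition state came out 0.09 Å too long, which counts as a hit. On the carbon-oxygen bond, the forecast of 2.05 Å for C3-O4 came out 0.40 Å too short. On the height, the blind forecast of 40.0 kcal/mol for the barrier in electronic energy above the minimum at the reactant end of the path at ωB97M-V/def2-TZVP//B3LYP-D3(BJ)/def2-SVP in the gas phase came out 18.3 kcal/mol too low. On the place of the saddle point along the path, the blind forecast that the transition state would be central does not hold: the transition state is late.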